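For the step `C[C@@:2]1([CH:8]=O)[CH:9]=[CH:7][CH:3]=[C:1]1Oc1ccccc1>>C[C:2]1=[CH:9][CH:7]=[CH:3][C@:1]1(Oc1ccccc1)[CH:8]=O`, how far along its path does the saddle point lie, how does that go with the reaction energy, and where does this step stand among its like?

C8-C1 forms. C8-C2 breaks. C8 is the carbon common to these two bonds.

As drawn, from left to right, this step is a [1,5]-sigmatropic shift of an acyl group around a cyclopentadiene ring.

The reactant, `C[C@@:2]1([CH:8]=O)[CH:9]=[CH:7][CH:3]=[C:1]1Oc1ccccc1`, is built on a ring of five carbons. C2 is the ring carbon with four single bonds: it carries a methyl group and a formyl group, whose carbon is C8, and in the ring it is joined to C1 and C9. The ring holds two double bonds, C1-C3 and C7-C9. C1 carries a phenoxy group, joined through its oxygen, and has no hydrogen. C3, C7 and C9 carry one hydrogen each. C1 and C2 are neighbours in the ring, so the formyl group starts on the carbon next to the one that bears the phenoxy group.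

The product, `C[C:2]1=[CH:9][CH:7]=[CH:3][C@@:1]1([CH:8]=O)Oc1ccccc1`, has the same ring of five carbons, with the formyl group now on C1. C1 is now the ring carbon with four single bonds, and it bears the phenoxy group and the formyl group side by side. C2 keeps its methyl group and now belongs to a double bond.

Four ring bonds change their order in the same step. C1-C3 drops to a single bond, and C7-C9 drops to a single bond. C2-C9 rises to a double bond, and C3-C7 rises to a double bond. The formyl group keeps its carbon-oxygen double bond and its hydrogen, and the phenyl ring of the phenoxy group takes no part in any change of bonds.

Each end of the shift thus bears a group beyond the formyl group: the methyl group at C2 and the phenoxy group at C1. The neighbours C3 and C9 each bear a hydrogen. The one stereocentre of the molecule stands at C2 in the reactant and at C1 in the product.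

A bond's progress is the share made of its change in Wiberg bond order from end to end of the path; the energies, electronic, in the gas phase, at B3LYP-D3(BJ)/def2-SVP, count from the minimum at the reactant end of the path. The barrier comes to 23.8 kcal/mol, the reaction energy to +4.8 kcal/mol. The saddle point in numbers: C8-C1 1.92 Å (bond order 0.41) and C8-C2 1.95 Å (bond order 0.38). On the mean the two forming and breaking bonds have come 52% of their way at the saddle point; the 97 steps of its class computed alike show a median of 50%, eight of ten between 48% and 52%: this step lies at the upper edge of that span, within a point of its end. Halved at the median of their reaction energies, -1.7 kcal/mol, these steps show a median of 49% at the saddle points of the half with the lower reaction energies and of 50% in the other half: within a point of each other: in this class the two halves do not part; this step is of the half with the higher reaction energies. Its class beside two others computed alike, in the order of their median reaction energies; each gives that median and the median of how far the bonds have come at the saddle points: a 1,3-dipolar cycloaddition of a nitrile ylide to an alkyne, 47 steps: -91.4 kcal/mol, 16%; a transfer of two hydrogens from an amine borane to an imine, 53 steps: -19.8 kcal/mol, 38%; this step's class, 97 steps: -1.7 kcal/mol, 50%. Eight of ten or more of the steps of this step's class keep within 2 points of its median; allow for as much on a next step of the class.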